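Question: how high is the barrier for the ring closure between `CC(=O)C=C=O` and `C#CCC`, and what does that figure depend on?

Start with the drawn structures. In `C[C:5](=[O:3])[CH:6]=[C:8]=[O:9]` the carbonyl carbon C5 bears a methyl group and the oxygen O3, and it is joined through C6 to the ketene carbon C8, which carries O9. In `CC[C:4]#[CH:7]` the internal alkyne carbon C4 bears an ethyl group, while C7 is the terminal carbon with a hydrogen. The product `CC[c:4]1[o:3][c:5](C)[cH:6][c:8](=[O:9])[cH:7]1` is a six-membered ring. To reach it, O3-C4 forms and C8-C7 forms, and O9 stays outside the ring as a carbonyl oxygen.

The forecaster reasoned that the ketene carbon would allow an easy approach of the alkyne. It thought that a plain alkyne should nevertheless be a poor partner, and that the triple bond and the linear ketene would have to be disturbed on the way up. The forecaster expected a middling barrier on that account. For the reaction energy, the forecaster argued that two pi bonds would be traded for two sigma bonds, and that the delocalised ring should add to the release.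

A convention comes before any energy: barriers are counted from the separated molecules; unless something else is named they are given in electronic energy, in the gas phase, at ωB97M-V/def2-TZVP//B3LYP-D3(BJ)/def2-SVP. For the saddle point the calculation gives a 20.1 kcal/mol barrier in electronic energy above the separated molecules at ωB97M-V/def2-TZVP//B3LYP-D3(BJ)/def2-SVP in the gas phase. The blind forecast of 24.0 kcal/mol for the barrier in electronic energy above the separated molecules at ωB97M-V/def2-TZVP//B3LYP-D3(BJ)/def2-SVP in the gas phase came out 3.9 kcal/mol too high. The ring itself lies at a reaction energy of -58.8 kcal/mol in electronic energy between the separate, relaxed molecules of the two sides at ωB97M-V/def2-TZVP//B3LYP-D3(BJ)/def2-SVP in the gas phase. On that quantity, the blind forecast of -64.0 kcal/mol for the reaction energy in electronic energy between the separate, relaxed molecules of the two sides at ωB97M-V/def2-TZVP//B3LYP-D3(BJ)/def2-SVP in the gas phase came out 5.2 kcal/mol too low.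

Now the kind of energy. With the vibrational ground state included, going from electronic energy to electronic energy with zero-point energy at B3LYP-D3(BJ)/def2-SVP in the gas phase moves the barrier, counted from the separated molecules, by 0.8 kcal/mol, which counts as about the same. Likewise, going from electronic energy to enthalpy at B3LYP-D3(BJ)/def2-SVP in the gas phase moves the barrier, counted from the separated molecules, by 0.4 kcal/mol, which counts as about the same. The free energy is another matter: the same saddle point has a 32.7 kcal/mol barrier in free energy (harmonic, 1 atm) above the separated molecules at ωB97M-V/def2-TZVP//B3LYP-D3(BJ)/def2-SVP in the gas phase. The treatment of low modes after Grimme places each vibration's entropy between that of a harmonic oscillator and that of a free rotor, closer to the rotor the softer the vibration, while zero-point energy and enthalpy stay harmonic. Treated in this way, the step shows a 33.6 kcal/mol barrier in free energy (low modes after Grimme, 1 atm) above the separated molecules at ωB97M-V/def2-TZVP//B3LYP-D3(BJ)/def2-SVP in the gas phase. Changing the standard state as well leaves a 31.7 kcal/mol barrier in free energy (low modes after Grimme, 1 M) above the separated molecules at ωB97M-V/def2-TZVP//B3LYP-D3(BJ)/def2-SVP in the gas phase.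

Finally the level of theory, on unchanged geometries: the barrier in electronic energy above the separated molecules in the gas phase, always with the saddle point and the minima on both sides as optimised at B3LYP-D3(BJ)/def2-SVP, comes to 12.2 kcal/mol at B3LYP-D3(BJ)/def2-SVP, 15.7 kcal/mol at B3LYP-D3(BJ)/def2-TZVP, 19.9 kcal/mol at M06-2X/6-311+G(d,p), 16.9 kcal/mol at M06-2X/6-31G(d) and 20.1 kcal/mol at ωB97M-V/def2-TZVP.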